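Four bonds change in this step, drawn as `C/C(Cl)=C(/[NH+:7]1CCC1)[O-:1].[OH2:6]>>C/C(Cl)=C(/[N:7]1CCC1)[OH:1].[OH2:6]`: H7-O6 and O1-H6 form, H7-N7 and O6-H6 break. As drawn, from left to right, this step is a proton transfer step of an addition of a nitrogen nucleophile to a heterocumulene (the proton moves in the zwitterion over one relay molecule). Partner A is `C/C(Cl)=C(\[O-:1])[NH+:7]1CCC1`, which bears O1, N7 and H7, and partner B is `[OH2:6]`, which bears H6 and O6.

The amine part of partner A is a four-membered ring. N7 carries H7 and the formal plus charge, O1 carries the formal minus charge, and N7 and O1 both sit on the same alkene carbon. The other alkene carbon bears chlorine and a methyl group. All four changes sit on N7, O1, O6, H7 and H6, and the alkene carbons keep their bonds as drawn. Partner B takes H7 from N7 and hands H6 to O1, and what leaves is again a water molecule, now with H7 in place of H6. Both formal charges are gone on the product side: O1 now carries the former H6 and N7 is a neutral amine nitrogen.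

Open questions: does the hydrogen traffic run along one path, or does it stop somewhere in between? How long are the four bonds at the saddle point? What does each partner pay to get there, and where does the step end?

The path runs in one stage, with a single imaginary frequency of 559i cm-1. At the start the calculation has H7-N7 at 1.04 Å at the reactant end of the path and O6-H6 at 1.00 Å. The saddle point shows lengths of 1.40 Å for H7-O6 and 1.10 Å for O1-H6 and 1.15 Å for H7-N7 and 1.36 Å for O6-H6 at the transition state. The two new bonds end up as H7-O6 at 0.99 Å at the product end of the path and O1-H6 at 0.98 Å.

A note on terms: by bond order is meant the Wiberg bond order in the IAO basis, by charge the IAO charge, at B3LYP-D3(BJ)/ma-def2-SVP (with p functions on hydrogen). How far has each bond come? For H7, on its way from N7 to O6, along the path H7-O6 and H7-N7 change together. Around H6, O1-H6 stands at 66% of its change in bond order at the transition state, and O6-H6 stands at 64% of its change in bond order. Around H7, H7-O6 stands at 33% of its change in bond order, and H7-N7 stands at 32% of its change in bond order. On average the four forming and breaking bonds stand at 49% of their change in bond order, and this is a central transition state.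

Which way does charge shift on the two oxygens? On the oxygens, the calculation has O1 with a charge of -0.65 e at the reactant end of the path going to O1 with a charge of -0.56 e at the transition state. Likewise O6 with a charge of -0.76 e at the reactant end of the path going to O6 with a charge of -0.84 e at the transition state.

How high is the climb? From here on, energies are given in electronic energy at ωB97M-V/def2-TZVP//B3LYP-D3(BJ)/ma-def2-SVP (with p functions on hydrogen) in a conductor-like polarizable continuum model of water and a barrier is counted from the separated molecules, unless something else is named; the geometries were optimised in that medium too. The step costs a 6.2 kcal/mol barrier above the separated molecules, in electronic energy at ωB97M-V/def2-TZVP//B3LYP-D3(BJ)/ma-def2-SVP (with p functions on hydrogen) in a conductor-like polarizable continuum model of water. Which partner pays for being bent into shape? The electronic distortion energy of partner A at B3LYP-D3(BJ)/ma-def2-SVP (with p functions on hydrogen) in a conductor-like polarizable continuum model of water, 13.6 kcal/mol, is smaller than that of partner B, 43.2 kcal/mol. And the bookkeeping of distortion against interaction? The 13.6 kcal/mol of electronic energy to distort partner A, the 43.2 kcal/mol of electronic energy to distort partner B and the electronic interaction energy of -52.3 kcal/mol between them add up to the barrier of 4.5 kcal/mol in electronic energy above the separated molecules at B3LYP-D3(BJ)/ma-def2-SVP (with p functions on hydrogen) in a conductor-like polarizable continuum model of water. The step closes with a reaction energy of -2.1 kcal/mol between the separate, relaxed molecules of the two sides, in electronic energy at ωB97M-V/def2-TZVP//B3LYP-D3(BJ)/ma-def2-SVP (with p functions on hydrogen) in a conductor-like polarizable continuum model of water.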